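Ring of five at the saddle point, for the step `C=[C:2](C)/[N:5]=[N:9]\[CH3:1]>>[N-:5]=[N+:9]=[CH2:1].C=[CH:2]C`: C1, H1, C2, N5 and N9 are the reacting atoms. Reading the left side first: N5 and N9 share a double bond, N9 carries the methyl carbon C1, and N5 is bonded to C2, which also bears a methyl group and a methylene end. On the right, C1, N9 and N5 have left as `[CH2:1]=[N+:9]=[N-:5]`, and C2 has picked up H1 to give `C=[CH:2]C`. So H1 passes from C1 to C2: C1-H1 breaks, C2-H1 forms, C2-N5 breaks, and C1-N9 rises to a double bond.

Note for later: the saddle point and the minima on both sides were optimised at B3LYP-D3(BJ)/def2-SVP in gas phase, and every other level here is a single point on those geometries. What I want from this step: how high is this saddle point above the minimum on the reactant side, level by level? How far apart do the levels put it? And what becomes of the reaction energy?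

Energies are given in electronic energy at B3LYP-D3(BJ)/def2-SVP in the gas phase, unless something else is named, and a barrier is counted from the minimum at the reactant end of the path. Start with the climb, where the calculation gives a 50.5 kcal/mol barrier in electronic energy above the minimum at the reactant end of the path at B3LYP-D3(BJ)/def2-SVP in the gas phase. Next in line stands a 50.6 kcal/mol barrier in electronic energy above the minimum at the reactant end of the path at B3LYP/def2-SVP//B3LYP-D3(BJ)/def2-SVP in the gas phase. Of the two remaining single points, one comes out with a 57.5 kcal/mol barrier in electronic energy above the minimum at the reactant end of the path at M06-2X/def2-TZVP//B3LYP-D3(BJ)/def2-SVP in the gas phase. The other comes out with a 56.7 kcal/mol barrier in electronic energy above the minimum at the reactant end of the path at ωB97M-V/def2-TZVP//B3LYP-D3(BJ)/def2-SVP in the gas phase.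

Now the other end of the path, the products set against the reactant. The step carries a reaction energy in electronic energy between the minima at the two ends of the path at B3LYP-D3(BJ)/def2-SVP in the gas phase that comes to 6.1 kcal/mol. Beside it stands a reaction energy in electronic energy between the minima at the two ends of the path at B3LYP/def2-SVP//B3LYP-D3(BJ)/def2-SVP in the gas phase that comes to 4.4 kcal/mol. The two remaining single points give a reaction energy in electronic energy between the minima at the two ends of the path at M06-2X/def2-TZVP//B3LYP-D3(BJ)/def2-SVP in the gas phase that comes to 7.8 kcal/mol and a reaction energy in electronic energy between the minima at the two ends of the path at ωB97M-V/def2-TZVP//B3LYP-D3(BJ)/def2-SVP in the gas phase that comes to 9.0 kcal/mol.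

Then the differences for the barrier, taken in the same sequence as above. At B3LYP-D3(BJ)/def2-SVP, in electronic energy, the D3(BJ) dispersion term moves the barrier, counted from the minimum at the reactant end of the path, by 0.1 kcal/mol, which counts as about the same. For the next single point, set against B3LYP-D3(BJ)/def2-SVP, M06-2X/def2-TZVP//B3LYP-D3(BJ)/def2-SVP raises the barrier, counted from the minimum at the reactant end of the path, by 6.9 kcal/mol, both in electronic energy in the gas phase. And for the last one, set against B3LYP-D3(BJ)/def2-SVP, ωB97M-V/def2-TZVP//B3LYP-D3(BJ)/def2-SVP raises the barrier, counted from the minimum at the reactant end of the path, by 6.2 kcal/mol, both in electronic energy in the gas phase.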